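Which bonds have to be made and broken in `CCO[CH2:5][C:9][N:8](C)C>>CCO/[CH:5]=[CH:9]/[N:8](C)C`? H5-C9 forms. H5-C5 breaks. As drawn, from left to right, this step is a 1,2-shift of hydrogen in a singlet carbene.

What does the reactant look like around these bonds? Two neighbouring carbons, C5 and C9, form the core of the molecule, and each of them carries a heteroatom. C5 is a methylene carbon: it bears H5, a second hydrogen and the oxygen of an ethoxy group, and its fourth bond goes to C9. C9 is the carbene carbon, drawn with two bonds and no hydrogen: one bond goes to C5, the other to N8. N8 bears two methyl groups. Neither structure holds a ring, and neither carries a formal charge.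

Where does the hydrogen go? H5 starts on C5 and ends on C9, the neighbouring atom. The second hydrogen on C5 stays where it is, and so does the ethoxy group. The ethyl chain and the two methyl groups are the same in both structures, and reactant and product hold the same atoms.

What of the bond from the carbene carbon to nitrogen? C9-N8 is drawn as a single bond in both structures.

What is new in the product, `CCO/[CH:5]=[CH:9]/[N:8](C)C`? C5-C9 rises to a double bond. C5 now bears one hydrogen and the ethoxy oxygen, and C9 bears the former H5 and N8. As drawn, the ethoxy oxygen and N8 stand on opposite sides of the double bond.

Both barriers are electronic energies in the gas phase, counted from the reactant at its lowest located minimum, on geometries from B3LYP-D3(BJ)/def2-SVP. +1.8 kcal/mol: by so much this step's barrier moves from B3LYP-D3(BJ)/def2-SVP, 27.7 kcal/mol, to B3LYP-D3(BJ)/def2-TZVP, 29.5 kcal/mol. Over 117 steps of the class, computed alike, that change has a median of +1.0 kcal/mol; its middle eight tenths run from +0.3 kcal/mol to +1.8 kcal/mol: this step lies at the upper edge of that span. A next step of this class computed alike: its barrier at B3LYP-D3(BJ)/def2-SVP plus the class's median, give or take 0.8 kcal/mol, is what to expect at B3LYP-D3(BJ)/def2-TZVP: it held in eight of ten or more of these steps. For this step the sum is 28.7 kcal/mol and the barrier at B3LYP-D3(BJ)/def2-TZVP 29.5 kcal/mol: 0.8 kcal/mol apart, within the allowance; without the median added the miss is 1.8 kcal/mol; this step is itself among the 117 steps counted.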